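A: Both sides of the step carry the same benzofuran with its methoxy groups, the same bromopyridine ring and the same propenoyl group. Here is the molecule: `[CH2:7]([N:9]([c:6]1cccc(Br)n1)[C:4](=[O:2])[CH:1]=[CH2:8])[c:5]1c(c2c(occ2)c(OC)[cH:3]1)OC`.

B: No bond forms or breaks: this is a rotation around the carbon-nitrogen bond of an N-aryl amide.

A: Let me read the groups around it. C4 holds the carbonyl oxygen O2 and the vinyl carbon C1, and C1-C8 is the terminal alkene. N9 bears no hydrogen; besides C4 it holds the pyridine carbon C6 and the methylene carbon C7.

B: And C7 leads on to C5 of the benzene ring of the benzofuran, where a methoxy-bearing carbon stands on one flank and C3, with its hydrogen, on the other. In the pyridine, C6 touches the ring nitrogen, and the bromine sits on the carbon beyond that nitrogen. Both geometries and energies were produced by OrbMol v2, a neural network potential.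

A: The drawing leaves the arrangement open. Which group faces O2 at each end?

B: In the form it leaves C6 stands on the side of O2, and in the form it reaches C7 does.

A: How far round has the bond gone at the top of the path?

B: The torsion angle O2-C4-N9-C7 reads 103° in the transition state, against about 170° in the form it leaves and about 25° in the form it reaches. At the saddle point the dihedral angle O2-C4-N9-C6 comes to -87°; it is about -10° in the form it leaves and about -155° in the form it reaches.

A: Does the nitrogen keep its shape along the way?

B: In the form it leaves the total of the bond angles around N9 is 360°, at the saddle point about 360°, in the form it reaches 360°. The potential stands in for ωB97M-V in def2-TZVPD.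

A: What happens to the bond lengths at the carbonyl carbon?

B: C4-N9 passes from 1.39 Å through 1.44 Å in the transition structure to 1.40 Å. In the form it leaves C4-C1 is 1.50 Å, at the transition state 1.49 Å, in the form it reaches 1.49 Å.

A: Does the vinyl group stay put while the amide bond turns?

B: C1-C4 turns as well on the way. The tilt about C1-C4, counted from flat, goes from about 20° in the form it leaves to about 5° at the saddle and to about 20° in the form it reaches.

A: And the benzofuran arm on the other side of the nitrogen?

B: C7-C5 turns as well on the way. The torsion N9-C7-C5-C3 is about 50° in the form it leaves, 78° at the saddle point and about 125° in the form it reaches.

A: What does the passage cost?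

B: Values are gas-phase electronic energy, counted from the starting form. The step crosses a barrier of 9.3 kcal/mol. The path started from a single starting conformer.

A: Where do the two ends lie against each other?

B: The end lies at 0.5 kcal/mol against the start, which counts as level.

A: Is there another way round for this bond?

B: Only one of the two paths over the top was calculated.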